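`C=[C:1](/[CH:8]=[CH:3]\C)[N:6](N)O`

N6-C3 is the bond to be made and C8-C3 the double bond to be given up in `C=[C:1](/[CH:8]=[CH:3]\C)[N:6](N)O>>C=[C:1]1[CH-:8][C@@H:3](C)[N@+:6]1(N)O`. A class here gathers steps in which the same bonds change; in this step a carbon-nitrogen bond forms and a carbon-carbon double bond becomes a single bond; its fellow members are steps that start from one molecule, from a public data set, recomputed here. Membership goes by the changing bonds and by which of them share an atom, not by what else the molecule bears; the largest member has 10 non-hydrogen atoms.

What is the reactant? It is a single open-chain molecule without formal charges, a diene whose two double bonds are joined through the single bond C1-C8. C1 carries a terminal methylene group by one of these double bonds, and its third neighbour is the nitrogen N6.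

What sits at the atoms that are to meet? N6 bears an amino group and a hydroxyl group beside its bond to C1. C3 is the far end of the second double bond, with one hydrogen and a methyl group. C8 bears one hydrogen, and the methyl group and C1 stand cis across C8-C3 as drawn. Two atoms, C1 and C8, lie between N6 and C3 along the chain.

What is new in the product? The new bond N6-C3 closes a four-membered ring that holds C1 and C8, and C8-C3 drops to a single bond. N6 now has four substituents and a formal positive charge. C8 keeps its one hydrogen and bears a formal negative charge. C3 is a saturated carbon with hydrogen, methyl and N6 on it, and both C3 and N6 are drawn as stereocentres.

On geometries from B3LYP-D3(BJ)/def2-SVP throughout: electronic energies in the gas phase, with barriers from the minimum at the reactant end of the path.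

-1.2 kcal/mol: by so much this step's barrier moves from M06-2X/def2-TZVP, 66.5 kcal/mol, to ωB97M-V/def2-TZVP, 65.3 kcal/mol. For that change the class's median is -1.2 kcal/mol over 96 steps computed alike; eight of ten lie between -2.0 kcal/mol and 0.0 kcal/mol; this step lies inside that span. Take the barrier at M06-2X/def2-TZVP of a next step computed alike and add the median of its class; the barrier at ωB97M-V/def2-TZVP should lie within 1.2 kcal/mol of that: the sum lay that near in eight of ten or more of the steps counted. This step's own barriers, 66.5 kcal/mol at M06-2X/def2-TZVP and 65.3 kcal/mol at ωB97M-V/def2-TZVP, differ by 1.2 kcal/mol; the class's median added gives a sum of 65.3 kcal/mol, 0.0 kcal/mol away: within the allowance. This step is one of the 96 steps counted.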